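Question: how high is the barrier for closing the chain `[H]/[N:8]=[N:1]\N/[C:2](C)=[N:9]/C` to the ring `C[C-]1[NH+]=NNN1C`, how long is the new bond at the saddle point, and where on the path does that saddle point lie?

The forecaster thought at once of a ring closure driven by the lone pair on the imine nitrogen. As drawn, one bond forms and none breaks: N9-N8 forms, and with it a ring of five atoms closes, made of four nitrogens and one carbon. The product is drawn with a negative formal charge on C2 and a positive one on the ring nitrogen next to it.

The forecaster reasoned that the chain should already bring N9 within reach of N8, so that it expected little cost for folding. It reasoned that the product would be a charge-separated ring and that the usual driving force of such closures would be only partly available. The forecaster concluded that the step should run uphill or close to level, and that the transition state should therefore be late. From a late saddle point the forecaster inferred that the forming bond would already be short there, though it expected a length still above that of a finished single bond. For the barrier the forecaster argued that pushing a lone pair into a diazene unit while separating charge should cost a moderately high price.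

Now the calculation, geometry before energy. As for the course of the path, the path has a single stage. The calculation gives N9-N8 measuring 1.72 Å at the transition state, against N9-N8 measuring 1.44 Å at the product end of the path. A word on terms: by bond order is meant the Wiberg bond order in the IAO basis, by charge the IAO charge, at B3LYP-D3(BJ)/def2-SVP. The saddle point shows a bond order of 0.69 for N9-N8 at the transition state, and N9-N8 has covered 67% of the way to its product bond order. The two neighbouring bonds that respond to the closure show, in the calculation, a bond order of 1.31 for C2-N9 and a bond order of 1.29 for N1-N8. As drawn, both drop to single bonds, while the bond from N1 to the nitrogen that takes the positive formal charge rises from single to double. The charges on the two atoms that join begin as N9 with a charge of -0.34 e at the reactant end of the path and N8 with a charge of -0.30 e. At the saddle point the calculation finds N9 with a charge of -0.21 e at the transition state and N8 with a charge of -0.21 e.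

The energies need a convention: barriers are counted from the minimum at the reactant end of the path; unless something else is named they are given in electronic energy, in the gas phase, at ωB97M-V/def2-TZVP//B3LYP-D3(BJ)/def2-SVP. For the closure the calculation gives a 53.2 kcal/mol barrier in electronic energy above the minimum at the reactant end of the path at ωB97M-V/def2-TZVP//B3LYP-D3(BJ)/def2-SVP in the gas phase. Across the whole step it gives a reaction energy of 42.9 kcal/mol in electronic energy between the minima at the two ends of the path at ωB97M-V/def2-TZVP//B3LYP-D3(BJ)/def2-SVP in the gas phase.

The verdicts come item by item. On the position of the saddle point: the blind forecast that the transition state would be late holds: the saddle point is late. On the length of the new bond: the blind forecast of 1.90 Å for N9-N8 at the transition state came out 0.18 Å too long. On the barrier: the blind forecast of 27.0 kcal/mol for the barrier in electronic energy above the minimum at the reactant end of the path at ωB97M-V/def2-TZVP//B3LYP-D3(BJ)/def2-SVP in the gas phase came out 26.2 kcal/mol too low.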